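`O=[N+]([O-])[C:1]1=[CH:3][C@H:5]2O[C@@H:8]1[CH:6]=[CH:7]2`

C5-C3 and C8-C1 are the two bonds that have to break in `O=[N+]([O-])[C:1]1=[CH:3][C@H:5]2O[C@@H:8]1[CH:6]=[CH:7]2>>O=[N+]([O-])[C:1]#[CH:3].o1[cH:5][cH:7][cH:6][cH:8]1`; no new bond has to form. In the reactant, C1 carries the nitro group and stands doubly bonded to C3, C6 and C7 share another carbon-carbon double bond, and the ring oxygen bridges C5 and C8. Cutting C5-C3 and C8-C1 releases the two-carbon unit C1-C3 as `[CH:3]#[C:1][N+](=O)[O-]`, and C1-C3 becomes a triple bond. The other fragment keeps the oxygen and the four carbons C5, C7, C6 and C8 as the five-membered ring of `[cH:6]1[cH:7][cH:5]o[cH:8]1`: C5-C7 and C6-C8 gain double-bond character, and C7-C6 drops to a single bond. The step drawn here, read from left to right, is a retro-Diels-Alder loss of an alkyne from a 7-oxanorbornadiene to a furan.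

The saddle point of this step and the minima on both sides were optimised at B3LYP-D3(BJ)/def2-SVP, and each other level here is a single point on those geometries. How high is the barrier at each level, and what does going from the geometry's own level to another one do to it? Energies are given in electronic energy at B3LYP-D3(BJ)/def2-SVP in the gas phase, unless something else is named, and a barrier is counted from the reactant at its lowest located minimum. The shifts come before the barriers. Two of the other levels share a basis set, and these are taken first. Set against B3LYP-D3(BJ)/def2-SVP, M06-2X/def2-TZVP//B3LYP-D3(BJ)/def2-SVP raises the barrier, counted from the reactant at its lowest located minimum, by 2.5 kcal/mol, both in electronic energy in the gas phase. The next level has that same basis set with another functional: set against B3LYP-D3(BJ)/def2-SVP, ωB97M-V/def2-TZVP//B3LYP-D3(BJ)/def2-SVP raises the barrier, counted from the reactant at its lowest located minimum, by 6.4 kcal/mol, both in electronic energy in the gas phase. The remaining level uses the basis set of the geometry's own level: set against B3LYP-D3(BJ)/def2-SVP, ωB97X-D/def2-SVP//B3LYP-D3(BJ)/def2-SVP raises the barrier, counted from the reactant at its lowest located minimum, by 7.5 kcal/mol, both in electronic energy in the gas phase. Now the barriers themselves, in the same order of levels. With the saddle point and the minima on both sides kept as optimised at B3LYP-D3(BJ)/def2-SVP, the barrier in electronic energy above the reactant at its lowest located minimum in the gas phase comes to 40.6 kcal/mol at B3LYP-D3(BJ)/def2-SVP, 43.1 kcal/mol at M06-2X/def2-TZVP, 46.9 kcal/mol at ωB97M-V/def2-TZVP and 48.0 kcal/mol at ωB97X-D/def2-SVP.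

A separate question concerns the two ends of the step: what energy lies between `O=[N+]([O-])C1=C[C@@H]2C=C[C@H]1O2` and the molecules `C#C[N+](=O)[O-]` and `c1ccoc1` at each level? The starting entry is a 28.7 kcal/mol reaction energy in electronic energy between the separate, relaxed molecules of the two sides at B3LYP-D3(BJ)/def2-SVP in the gas phase. The same two sides come to a 27.7 kcal/mol reaction energy in electronic energy between the separate, relaxed molecules of the two sides at M06-2X/def2-TZVP//B3LYP-D3(BJ)/def2-SVP in the gas phase. Next stands a 31.7 kcal/mol reaction energy in electronic energy between the separate, relaxed molecules of the two sides at ωB97M-V/def2-TZVP//B3LYP-D3(BJ)/def2-SVP in the gas phase. The closing entry is a 33.5 kcal/mol reaction energy in electronic energy between the separate, relaxed molecules of the two sides at ωB97X-D/def2-SVP//B3LYP-D3(BJ)/def2-SVP in the gas phase.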